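`C[CH2:5][OH:6].FC(F)(F)[C:2](C1CCCC1)=[O:8]>>C[CH:5]=[O:6].FC(F)(F)[C@H:2](C1CCCC1)[OH:8]`

`C[CH2:5][OH:6].FC(F)(F)[C:2](C1OCCO1)=[O:8]>>C[CH:5]=[O:6].FC(F)(F)[C@H:2](C1OCCO1)[OH:8]`

As drawn, from left to right, either reaction is an uncatalysed transfer of two hydrogens from an alcohol to a carbonyl group.

Same in the cyclopentyl member and the 1,3-dioxolan-2-yl member: the alcohol is ethanol, whose C5 carries a methyl group, H5 and O6, with H6 on O6. The other partner in each is a ketone, with C2 double-bonded to O8 and a trifluoromethyl group on C2. Four bonds on the drawing change in both: H5-C2 forms and H6-O8 forms, while H5-C5 breaks and O6-H6 breaks. C5-O6 rises to a double bond, and C2-O8 drops to a single bond. The one change is the remaining substituent on C2. In the cyclopentyl member it is a saturated all-carbon five-membered ring, attached through one ring carbon. In the 1,3-dioxolan-2-yl member it is a five-membered ring with two oxygens, attached through the ring carbon between those oxygens. In both, that group sits directly on C2, a reacting atom that gains the bond to the former H5. Products: ethanol ends up as acetaldehyde, with C5 and O6 as its carbonyl group. The ketone ends up as a secondary alcohol, with the former H5 on C2 and the former H6 on O8, and C2 keeps its trifluoromethyl group and its ring.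

The energies at both levels rest on the geometries optimised at B3LYP-D3(BJ)/def2-SVP; two barriers that lie 1.0 kcal/mol or less apart count as too close to call; the zero of both barriers is the separated molecules; the numbers compared are electronic energies in the gas phase.

At M06-2X/def2-TZVP, the cyclopentyl member has a barrier of 23.3 kcal/mol and the 1,3-dioxolan-2-yl member one of 18.9 kcal/mol: the 1,3-dioxolan-2-yl member has the lower barrier, by 4.4 kcal/mol.

The barriers at ωB97M-V/def2-TZVP are 24.5 kcal/mol for the cyclopentyl member and 20.1 kcal/mol for the 1,3-dioxolan-2-yl member; the gap is 4.4 kcal/mol, and the lower barrier is the 1,3-dioxolan-2-yl member's.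

With the change of level the cyclopentyl member's barrier moves by +1.2 kcal/mol and the 1,3-dioxolan-2-yl member's by +1.2 kcal/mol; the gap, the 1,3-dioxolan-2-yl member's barrier less the cyclopentyl member's, stays at -4.4 kcal/mol: unchanged to the tenth.

Among 271 counted pairs that 267 reactions of the class form, a single barrier moves by a median of 1.2 kcal/mol, the gap of a pair by a median of 0.2 kcal/mol, signs left aside; eight of ten gaps stay within 0.3 kcal/mol; of the 144 pairs whose gap is called at M06-2X/def2-TZVP, the order at ωB97M-V/def2-TZVP is the same in 133, the reverse in none and too close to call in 11; this pair is among those counted.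

Should a further pair of this class come up, the gap at ωB97M-V/def2-TZVP is usually found within 0.3 kcal/mol of the gap at M06-2X/def2-TZVP; a barrier by itself moves by 1.2 kcal/mol in the median, at least twice as far as a gap (0.2 kcal/mol); how true either level is lies outside these numbers.

For this pair the gap's move is 0.0 kcal/mol: within the 0.3 kcal/mol that covers eight cases of ten; the 1,3-dioxolan-2-yl member has the lower barrier at M06-2X/def2-TZVP and at ωB97M-V/def2-TZVP alike: the order holds.

How often such an estimate holds was counted on some computed cases of the class; for further cases it may hold less often.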